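`CS(=O)(=O)[N:7]=[N+:8]=[N-:4].COC(=O)OC[C:2]#[CH:5]`

The bonds to account for are N7-C2 and N4-C5, both absent from the reactants and both present in the drawn step `CS(=O)(=O)[N:7]=[N+:8]=[N-:4].COC(=O)OC[C:2]#[CH:5]>>COC(=O)OC[c:2]1[n:7](S(C)(=O)=O)[n:8][n:4][cH:5]1`. Nothing drawn is cut apart, but three existing links are redrawn as aromatic bonds: N7-N8 and N8-N4, double bonds in the azide, and C2-C5, a triple bond in the alkyne. As drawn, from left to right, this step is a 1,3-dipolar cycloaddition of an azide to an alkyne.

Take nothing on trust, and start with who is who. N7 is the azide nitrogen that carries the methylsulfonyl group. N8 is the central nitrogen, with the formal plus charge, and N4 is the terminal nitrogen, with the formal minus charge. C2 is the inner alkyne carbon, joined to the methylene of the carbonate group; C5 is the outer alkyne carbon and bears the hydrogen. Read the product the same way: N7 keeps the methylsulfonyl group and is bonded to C2, N4 is bonded to C5, and N8 stands between N7 and N4. The drawn product has a five-membered ring of three nitrogens and two carbons, and the carbonate group is drawn alike on both sides.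

The drawing ends there. Energies and distances are what a sceptic wants to see next. One convention comes ahead of them: unless the sentence names something else, read every energy as electronic energy at B3LYP-D3(BJ)/def2-SVP in the gas phase and every barrier as measured from the complex of the two partners. A second convention: the bond orders are of Wiberg's kind, in the IAO basis.

Start with the pairs N7 and C2, N4 and C5. How far apart do they stand on the way up, and what does that point cost? 25% into the stretch of the path in which the bonds change, the electronic energy at B3LYP-D3(BJ)/def2-SVP in the gas phase stands at 18.4 kcal/mol above the complex of the two partners; N7-C2 is 2.26 Å long (bond order 0.20), N4-C5 is 2.20 Å long (0.26).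

Where does the transition state lie? The transition state is reached at 31% of the stretch of the path in which the bonds change.

What does the climb to it cost? The calculation gives an 18.7 kcal/mol barrier at B3LYP-D3(BJ)/def2-SVP in the gas phase, in electronic energy, above the complex of the two partners. Beside it stands a 23.3 kcal/mol barrier at ωB97M-V/def2-TZVP//B3LYP-D3(BJ)/def2-SVP in the gas phase, in electronic energy, above the complex of the two partners.

How far have the forming bonds N7-C2 and N4-C5 changed at that transition state? At the transition state the two forming bonds stand, on average, at 22% of their change in bond order; under 40% counts as early and over 60% as late, so it is early; the per cent of the stretch measures something else, the place on the way. The path has a single stage.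

What do N7-C2 and N4-C5 look like on the far side of the transition state? 75% into the stretch of the path in which the bonds change, the electronic energy at B3LYP-D3(BJ)/def2-SVP in the gas phase stands at 16.2 kcal/mol below the complex of the two partners; N7-C2 is 1.77 Å long (bond order 0.83), N4-C5 is 1.59 Å long (1.01). The path goes on beyond the point at 75% of that stretch: the energy there is still 45.9 kcal/mol above the minimum at the product end of the path. For the step as drawn, the calculation finds a -62.1 kcal/mol reaction energy at B3LYP-D3(BJ)/def2-SVP in the gas phase, in electronic energy, between the minima at the two ends of the path.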